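`C[C:2]1(C)[S:3][CH:4]=[CH:8][CH:7]=[C:6]1c1c(F)c(F)c(F)c(F)c1F`

Two methyl groups sit on C2, the saturated ring carbon, and a pentafluorophenyl ring sits on its neighbour C6, in the reaction as drawn: `C[C:2]1(C)[S:3][CH:4]=[CH:8][CH:7]=[C:6]1c1c(F)c(F)c(F)c(F)c1F>>C[C:2](C)=[C:6](c1c(F)c(F)c(F)c(F)c1F)/[CH:7]=[CH:8]\[CH:4]=[S:3]`. The step drawn here, read from left to right, is a six-electron ring opening of a 2H-thiopyran, in which the bond from sulfur to the saturated ring carbon breaks, to an open-chain thiocarbonyl compound with a cis middle double bond. The reactant is a six-membered ring of five carbon atoms and one sulfur atom. S3 is bonded to C2 and C4, and C2 is bonded to S3, C6 and both methyl carbons, with no hydrogen of its own. The ring holds two carbon-carbon double bonds, C8-C4 and C6-C7, and each of C4, C7 and C8 bears one hydrogen. Fluorine occupies all five free positions of the aryl ring, with two of these fluorine atoms on the carbons flanking the bond to C6. In the step, S3-C2 breaks, which opens the ring between sulfur and the carbon bearing the methyl groups. S3-C4 rises to a double bond, C2-C6 rises to a double bond, and C7-C8 rises to a double bond. C6-C7 drops to a single bond, and C8-C4 drops to a single bond. The product is an open chain with a thiocarbonyl end: S3 now has C4 as its one neighbour. At the other end, C2 now bears its two methyl groups and a double bond to C6. In this class one molecule passes through the saddle point; level, geometries and harmonic frequencies: B3LYP-D3(BJ)/def2-SVP, gas phase; both barriers count from the reactant at its lowest located minimum. The energy that vibrations keep at absolute zero, the zero-point energy, differs between starting point and saddle point: that difference is added to the electronic barrier. For this step the calculation gives 22.2 kcal/mol in electronic energy and 20.8 kcal/mol with zero-point energy: its correction is -1.4 kcal/mol. Four in five of 53 counted steps of the class show a correction from -1.5 kcal/mol to -1.2 kcal/mol, median -1.4 kcal/mol; this step's correction lies inside that range. To estimate a further step of this class, take 1.4 kcal/mol off its electronic barrier and expect to be within 0.2 kcal/mol, as for at least four in five counted steps. Here: 20.8 kcal/mol with the median correction, 20.8 kcal/mol by the calculation: 0.0 kcal/mol apart, inside the margin. This step's electronic barrier is better taken from ωB97M-V/def2-TZVP, which on the same geometries gives 30.2 kcal/mol.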